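The question asks what happens, bond by bond, along the path on which the azide `[N-]=[N+]=Nc1cccc(Cl)c1` adds to the alkene `C=C(C#N)C#N`, where the transition state lies, and how high the barrier stands.

At the reactant end of the path stand the two partners. In `Clc1cccc([N:9]=[N+:2]=[N-:8])c1` a chain of three nitrogen atoms is attached to a chlorinated benzene ring: N9 is bonded to the ring carbon and to N2, N2 carries the formal positive charge, and the terminal N8 carries the formal negative charge. In `N#C[C:5](C#N)=[CH2:7]` C5 bears two cyano groups, C7 is a methylene end, and a double bond joins C5 to C7. The reaction as drawn is `Clc1cccc([N:9]=[N+:2]=[N-:8])c1.N#C[C:5](C#N)=[CH2:7]>>N#C[C:5]1(C#N)[N:9](c2cccc(Cl)c2)[N:2]=[N:8][CH2:7]1`.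

The step drawn here, read from left to right, is a 1,3-dipolar cycloaddition of an azide to an alkene.

Two bonds form, N9-C5 and N8-C7. In the same step C5-C7 drops to a single bond, and N9-N2 drops to a single bond. The drawn product `N#CC1(C#N)CN=NN1c1cccc(Cl)c1` holds a five-membered ring of three nitrogen atoms and two carbon atoms, and the two cyano groups share one ring carbon. Three things stay open: how far the two new bonds have come along the path, how high the saddle point stands, and in what sequence the bonds change.

For the numbers that answer these, what follows is electronic energy at B3LYP-D3(BJ)/def2-SVP in the gas phase, with each barrier counted from the complex of the two partners, wherever nothing else is named. For the bonds, by bond order is meant the Wiberg bond order in the IAO basis. The pair to watch is N9-C5 and N8-C7: the point at 1% of the stretch of the path in which the bonds change has an electronic energy at B3LYP-D3(BJ)/def2-SVP in the gas phase of 5.9 kcal/mol above the complex of the two partners, with 2.65 Å for N9-C5 (bond order 0.04), 2.49 Å for N8-C7 (0.08).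

Where does the transition state lie? The transition state lies at 42% of the stretch of the path in which the bonds change.

How high does this saddle point stand? The calculation gives an 18.0 kcal/mol barrier in electronic energy above the complex of the two partners at B3LYP-D3(BJ)/def2-SVP in the gas phase for it. Beside it stands a 23.0 kcal/mol barrier in electronic energy above the complex of the two partners at ωB97M-V/def2-TZVP//B3LYP-D3(BJ)/def2-SVP in the gas phase.

Which of the two new bonds has come further at the saddle point? At the transition state, N9-C5 is less advanced than N8-C7.

And how far have the two of them come on average? Early or late is judged here by the bond orders: on average the two forming bonds have come 38% of their way at the transition state (early under 40%, late over 60%), which makes it early; the place on the way, in per cent of the stretch, is a second measure.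

Do the bonds change together or one after the other? Along the path N8-C7 changes before N9-C5. N8-C7 is half changed at 42% of the stretch of the path in which the bonds change, and N9-C5 is half changed at 69% of that stretch. The path runs in one stage.

Look again at N9-C5 and N8-C7: the point at 99% of the stretch of the path in which the bonds change has an electronic energy at B3LYP-D3(BJ)/def2-SVP in the gas phase of 2.3 kcal/mol below the complex of the two partners, with 1.58 Å for N9-C5 (bond order 0.85), 1.48 Å for N8-C7 (1.00).

The path goes on beyond the point at 99% of that stretch: the energy there is still 7.0 kcal/mol above the minimum at the product end of the path. The step has a reaction energy of -9.3 kcal/mol in electronic energy between the minima at the two ends of the path at B3LYP-D3(BJ)/def2-SVP in the gas phase.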